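Look at the reacting atoms in `O=[C:8]=[CH:7]F.CCO[CH:4]=[CH2:5]>>CCO[C@@H:4]1[C:8](=O)[C@@H:7](F)[CH2:5]1`, and you can read off what each one carries. The step drawn here, read from left to right, is a [2+2] cycloaddition of a ketene with an alkene to a cyclobutanone. What are the two molecules on the left? One is fluoroketene, `O=[C:8]=[CH:7]F`: C8 is doubly bonded to the oxygen and to C7, and C7 holds one fluorine and one hydrogen. The other is ethyl vinyl ether, `[CH2:5]=[CH:4]OCC`: C4 holds the ethoxy oxygen and one hydrogen, and C5 is a methylene end. And on the right? You have one molecule, `CCO[C@H:4]1[CH2:5][C@H:7](F)[C:8]1=O`, with a ring of four carbons. Which bonds are new? C7-C5 forms, and C8-C4 forms. What is gone? The double bonds: C7-C8 drops to a single bond, and C4-C5 drops to a single bond. In the product, C4 and C7 are each drawn with a defined configuration. The two levels differ in how the energy is computed, not in the structures: the geometries are those of B3LYP-D3(BJ)/def2-SVP; all energies are electronic energies in the gas phase; reaction energies are differences between the separate, relaxed molecules of the two sides. This step's reaction energy reads -34.4 kcal/mol at B3LYP-D3(BJ)/def2-SVP and -28.7 kcal/mol at B3LYP-D3(BJ)/def2-TZVP, a shift of +5.7 kcal/mol. Within the class, over 85 counted steps, the median shift is +6.3 kcal/mol and eight of ten fall between +5.6 kcal/mol and +7.1 kcal/mol; this step is among those counted and lies inside that span. With a further step of this class in hand, the class's rule gives that step's reaction energy at B3LYP-D3(BJ)/def2-TZVP as the one at B3LYP-D3(BJ)/def2-SVP plus 6.3 kcal/mol; 0.8 kcal/mol is the margin, that span's farthest reach from its median; such a margin covers the move from one level to the other and says nothing of the error left at the second. Worked on this step, -34.4 kcal/mol plus 6.3 kcal/mol makes -28.1 kcal/mol; the calculation at B3LYP-D3(BJ)/def2-TZVP has -28.7 kcal/mol, a gap of 0.6 kcal/mol, inside the margin.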